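In `[H]/N=[C:5]1\[O:6]C[C@@H:9]1[OH:2]>>[H]/N=[C:5](/[OH:2])[C@H:9]1C[O:6]1`, you have to make O2-C5 and C9-O6 and break O6-C5 and O2-C9. The bonds that change in this step: two carbon-oxygen bonds form and two carbon-oxygen bonds break; the members of its class, steps that start from one molecule, drawn from two public data sets and recomputed here, share this pattern. The class takes in which changing bonds share an atom and leaves out all else in a structure; in size the members go up to 9 non-hydrogen atoms.

What is the reactant? Look at `[H]/N=[C:5]1\[O:6]C[C@@H:9]1[OH:2]`: a four-membered ring, an oxetane, built from C5, O6, C9 and one methylene carbon. What sits on the reacting atoms? C5 carries a double bond to an imine nitrogen, and that nitrogen bears one hydrogen. C5 also has O6 and C9 as ring neighbours. O6 is the ring oxygen, bonded to C5 and to the methylene carbon. C9 bears one hydrogen and the hydroxyl oxygen O2, and it is bonded to the methylene carbon as well. O2 carries its own hydrogen.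

Now take the product, `[H]/N=[C:5](/[OH:2])[C@H:9]1C[O:6]1`. What is new in it? C9-O6 closes a three-membered ring, an epoxide, of C9, O6 and the methylene carbon. O2-C5 is the new bond at the carbon outside that ring: C5 now bears the hydroxyl oxygen O2 beside its imine nitrogen. And at the saddle point? There the reacting atoms O2, C5, O6 and C9 form a ring of four atoms.

Counted from the minimum at the reactant end of the path: electronic energies, gas phase, geometries from B3LYP-D3(BJ)/def2-SVP throughout. -0.2 kcal/mol: by so much this step's barrier moves from B3LYP/def2-SVP, 89.0 kcal/mol, to B3LYP-D3(BJ)/def2-SVP, 88.8 kcal/mol. Its class, 127 steps computed alike, has a median of -0.3 kcal/mol for that change, with eight of ten from -0.6 kcal/mol to 0.0 kcal/mol: this step lies inside that span. In the median the class hardly moves, by -0.3 kcal/mol: what matters is the allowance; the barrier at B3LYP-D3(BJ)/def2-SVP of a next step computed alike is estimated by its barrier at B3LYP/def2-SVP with the class's median added, give or take 0.3 kcal/mol: it held in eight of ten or more of these steps. For this step the sum of 89.0 kcal/mol and the median is 88.7 kcal/mol; the barrier at B3LYP-D3(BJ)/def2-SVP is 88.8 kcal/mol, 0.1 kcal/mol away, within the allowance; without the median the distance is 0.2 kcal/mol. This step belongs to the 127 steps counted.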